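What does it cost to bring these two molecules into one ring?

The reaction as drawn is `N1(C(Oc2cc3CN(CCc3cc2)C[C:4]#[CH:3])=O)CCOCC1.[N:8](=[N+:2]=[N-:9])c1ccc(OC)cc1>>c1(ccc2c(c1)CN(CC2)C[c:4]1[cH:3][n:8]([n:2][n:9]1)-c1ccc(cc1)OC)OC(N1CCOCC1)=O`.

In kind, the step is a cycloaddition of an azide to a terminal alkyne that gives the 1,4-triazole.

Which bonds have to form? The substrate brings the alkyne, and the anisyl azide brings N8, N2 and N9. C3-N8 forms and C4-N9 forms. The product holds a new five-membered ring.

Which groups stand on the reacting atoms? C3 carries a hydrogen. C4 carries a methylene group, and that group is bonded to the ring nitrogen of the fused bicyclic part, which also bears the carbamate group. N8 carries the aromatic ring with the methoxy group para to it. N2 is the central azide nitrogen, drawn with a positive formal charge, and N9 is the terminal one, drawn with a negative formal charge. The energies and geometries were taken from OrbMol v2, a neural network potential. The potential was fitted to ωB97M-V/def2-TZVPD. Geometries and energies both carry a correction from a small network taught on related steps at the potential's target DFT level.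

Is one new bond further along than the other at the transition state? For the questions on bonding, charges and Wiberg bond orders stem from GFN2-xTB. In the calculation, C3-N8 in the transition structure, 2.12 Å, and C4-N9, 2.13 Å, are about the same. The forming bonds carry a C3-N8 bond order of 0.27 at the saddle point and a C4-N9 bond order of 0.29.

What of the multiple bonds of the reactants, in that same picture? The alkyne carbons show a C3-C4 bond order of 2.55 at the saddle. The azide chain shows an N8-N2 bond order of 1.41 and an N2-N9 bond order of 2.09.

Which partner gives electrons? As for the charge, the substrate has given up electron density at the saddle point, and the anisyl azide has taken up electron density at the transition state.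

That leaves the cost. For the energies, the zero is the complex of the two partners, with gas-phase electronic energy. What is the height of the barrier? The step comes out with a 25.9 kcal/mol barrier. The barrier is counted from a single arrangement and conformer of the partners, and a lower one is not ruled out.

And where does the step end? The closed ring has C3-N8 of length 1.35 Å at the path's end and a C4-N9 distance of 1.36 Å at the product end of the path. The calculation gives an energy of reaction of -65.6 kcal/mol from one end of the path to the other.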